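Let me put you where the forecaster stood. You see the structures, you are told which bonds change, you know the level and the medium, and you see no number from the calculation. Here is the step: `c1(-c2ccco2)ncc([CH:6]=[O:8])cn1.[N:2]1(CCC[C@H]1[C:9]([OH:11])=O)/[CH:1]=[CH:3]/C>>c1c(-c2ncc([C@H:6]([OH:8])[C@@H:3](/[CH:1]=[N+:2]3\CCC[C@H]3[C:9]([O-:11])=O)C)cn2)occ1`.

The step is an addition of a proline enamine to an aldehyde.

What can you read off the drawing? C6 carries O8 as an aldehyde, C3 and C1 share a double bond, and O11 of the acid carries H11. Two bonds form, C6-C3 and O8-H11, and H11-O11 breaks. C1-C3 becomes single, N2-C1 rises to a double bond, and O8-C6 turns into a single bond. In the product, N2 carries a positive charge and O11 a negative one.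

So what did the forecaster make of this? It reasoned that the pyrimidine ring should make the aldehyde a good electrophile and lower the barrier. It expected the acid to supply the electrophilic activation. It thought the close iminium and carboxylate pair would compensate for the separating charges through internal electrostatics. It expected a weak contact from the acid to O8 to organise the reactants in advance, and it judged that the free energy barrier should lie close to the electronic one. From this the forecaster inferred a figure for the barrier.

And the proton? The forecaster reasoned that a strongly basic alkoxide developing on O8 would pull H11 across. It expected the electron-poor aldehyde to make the transition state earlier, and it concluded that H11 should remain slightly closer to O11. It expected H11-O11 to be stretched well beyond its normal length, and it expected O8-H11 to be only somewhat longer than that.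

Now turn to the calculation.

The zero is the complex of the two partners, in gas-phase free energy (Grimme's treatment of low modes, 1 atm and 298 K).

A neural network potential named OrbMol v2 provided the energies and structures.

How high is the climb? The calculation arrives at a barrier of 15.0 kcal/mol. A single arrangement and conformer of the partners was followed, and a lower one may exist.

The blind forecast of 11.0 kcal/mol for the barrier came out 4.0 kcal/mol too low.

For the balance of the step, note a reaction energy of 4.5 kcal/mol between the path's two minima.

What about the new carbon-carbon bond? The saddle point has a C6-C3 separation of 1.93 Å in the transition structure, and the product has C6-C3 measuring 1.57 Å at the path's product end.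

How far have the bonds changed? Bond orders are of Wiberg's kind, taken from GFN2-xTB.

The carbon-carbon bond that forms shows a bond order of 0.46 for C6-C3 in the transition structure. The enamine unit shows a bond order of 1.32 for C1-C3 and a bond order of 1.45 for N2-C1. The aldehyde unit has a bond order of 1.39 for O8-C6, and the acid group has a bond order of 1.26 for O11-C9.

Now you come to the proton. The reactants have an H11-O11 distance of 0.98 Å at the reactant end of the path. The saddle point has H11-O11 measuring 1.06 Å at the saddle point.

The forecast of 1.15 Å for H11-O11 lay 0.09 Å too long.

That same bond carries a bond order of 0.63 for H11-O11.

What of the other oxygen? The product has O8-H11 at 0.99 Å at the end of the path. The saddle point has a bond order of 0.20 for O8-H11 in the transition state, with an O8-H11 length of 1.42 Å at the transition state.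

The guess of 1.30 Å for O8-H11 came out 0.12 Å too short. The potential was trained to match ωB97M-V in def2-TZVPD. The energy of the saddle point was lowered by three tenths of a kcal/mol, a shift fitted to DFT on related steps.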